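The question: what is the barrier of this step, and what happens to that number when the level of theory changes on the same geometries?

In `O=C1CC[N+:7](=[CH2:5])[N-:9]1.COC(=O)C[N:2]=[CH2:8]>>COC(=O)C[N:2]1[N:9]2C(=O)CC[N:7]2[CH2:5][CH2:8]1`, a ring carbonyl group stands next to N9, the atom with the formal negative charge, and N7, with the formal positive charge, holds the methylene end C5 by a double bond. The other partner has its methylene end C8 double-bonded to N2, and N2 also carries a methylene group joined to the methyl ester group. Two bonds form, C5-C8 and N9-N2. C5-N7 drops to a single bond, and C8-N2 drops to a single bond. The product holds two five-membered rings that share a nitrogen-nitrogen bond. As drawn, from left to right, this step is a 1,3-dipolar cycloaddition of an azomethine imine to an imine. This way round is one of two ways in which these two partners could add; calculation alone does not settle which way such partners take in an experiment.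

How high does the endo transition state stand above the separated molecules? How far apart do the numbers for that one saddle point lie from level to level? Where does the step end?

In this answer, energies are given in electronic energy at ωB97M-V/def2-TZVP//B3LYP-D3(BJ)/def2-SVP in the gas phase and a barrier is counted from the separated molecules, unless something else is named. On that footing, the endo transition state has a barrier of 19.8 kcal/mol at ωB97M-V/def2-TZVP//B3LYP-D3(BJ)/def2-SVP in the gas phase, in electronic energy, above the separated molecules.

The structures stay as they are for the next comparison, and only the method that scores them changes. Set side by side, on the geometries optimised at B3LYP-D3(BJ)/def2-SVP, the saddle point's and those of the minima on both sides, the barrier in electronic energy above the separated molecules in the gas phase comes to 13.0 kcal/mol at B3LYP-D3(BJ)/def2-SVP, 15.1 kcal/mol at PBE0-D3(BJ)/def2-TZVP, 14.8 kcal/mol at ωB97X-D/def2-SVP and 19.8 kcal/mol at ωB97M-V/def2-TZVP. Each of these can also be read as a shift from the level of the geometries. Taking one comparison, going from B3LYP-D3(BJ)/def2-SVP to PBE0-D3(BJ)/def2-TZVP//B3LYP-D3(BJ)/def2-SVP, in electronic energy in the gas phase, raises the barrier, counted from the separated molecules, by 2.1 kcal/mol. In the second comparison, going from B3LYP-D3(BJ)/def2-SVP to ωB97X-D/def2-SVP//B3LYP-D3(BJ)/def2-SVP, in electronic energy in the gas phase, raises the barrier, counted from the separated molecules, by 1.8 kcal/mol.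

Last comes where the step leads, from the minimum on one side to the minimum on the other. The path ends with a -0.1 kcal/mol reaction energy at B3LYP-D3(BJ)/def2-SVP in the gas phase, in electronic energy, between the minima at the two ends of the path. The same path has a -3.7 kcal/mol reaction energy at ωB97M-V/def2-TZVP//B3LYP-D3(BJ)/def2-SVP in the gas phase, in electronic energy, between the minima at the two ends of the path.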